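`C/[CH:4]=[C:2](C)\[C:9](N)=[CH:7]\N`

Bonds to make and break among C2, C4, C7 and C9, as drawn: `C/[CH:4]=[C:2](C)\[C:9](N)=[CH:7]\N>>C[CH:4]1[CH:7](N)[C:9](N)=[C:2]1C`. A class here gathers steps in which the same bonds change; in this step a carbon-carbon bond forms, a carbon-carbon single bond becomes a double bond and two carbon-carbon double bonds become single bonds; its fellow members are steps that start from one molecule, from a public data set, recomputed here. Of a structure only the changing bonds, and which of them have an atom in common, decide on membership; 10 non-hydrogen atoms is the largest member's size.

The reactant is a substituted butadiene, an open chain running C4, C2, C9, C7, with double bonds between C4 and C2 and between C9 and C7, and a single bond between C2 and C9. C4, one end of the chain, carries a methyl group and one hydrogen. C7, the other end, carries an amino group and one hydrogen. Each inner carbon carries one group: a methyl group on C2 and an amino group on C9. The new bond is C7-C4, which joins the two chain ends. C2-C4 drops to a single bond, C9-C7 drops to a single bond, and C9-C2 rises to a double bond. At the saddle point the reacting atoms form a ring of four atoms. The product is a cyclobutene, with a four-membered carbon ring closed by the new bond. C4 and C7 are now saturated ring carbons, each with its group and one hydrogen, and the double bond of the ring has the methyl group on C2 and the amino group on C9.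

Both barriers are electronic energies in the gas phase, counted from the minimum at the reactant end of the path, on geometries from B3LYP-D3(BJ)/def2-SVP. +2.1 kcal/mol: by so much this step's barrier moves from B3LYP-D3(BJ)/def2-SVP, 33.5 kcal/mol, to ωB97M-V/def2-TZVP, 35.6 kcal/mol. Eight of ten of the 388 steps of its class computed alike show a move between -0.1 kcal/mol and +2.5 kcal/mol, with a median of +1.2 kcal/mol: this step lies inside that span. Here the allowance outweighs the class's median move, +1.2 kcal/mol; the barrier at ωB97M-V/def2-TZVP of a next step computed alike is estimated by its barrier at B3LYP-D3(BJ)/def2-SVP with the class's median added, give or take 1.3 kcal/mol: of the steps counted, eight of ten or more bear that out. Taken as it is, this step's barrier at B3LYP-D3(BJ)/def2-SVP misses the one at ωB97M-V/def2-TZVP by 2.1 kcal/mol; the class's median added gives a sum of 34.7 kcal/mol, 0.9 kcal/mol away: within the allowance. This step is one of the 388 steps counted.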